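The question: how high is the barrier of the step `C[S@@:4](=[O:3])[C:9]1([CH2:8]C#N)CCCCCC1>>C[S:4][OH:3].N#C[CH:8]=[C:9]1CCCCCC1`, and how far have its bonds come at the transition state?

The first thought on seeing these structures was that O3 should reach over to H8 within one compact cycle closed through C8, C9 and S4. As drawn, from left to right, this step is a sulfoxide syn elimination. In the drawing, C8 carries the cyano group and H8, C9 is a ring carbon bearing S4, and S4 carries a methyl group and O3. The drawn change is plain: H8-O3 forms, H8-C8 breaks, C9-S4 breaks, S4-O3 drops to a single bond and C8-C9 rises to a double bond. Read from left to right, S4 keeps its methyl group and O3 and gains H8 on that oxygen, while the ring and the cyano group form the second product.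

The forecaster expected two features to ease the step. It reasoned that the cyano group on C8 would make H8 fairly acidic and that O3 could pull H8 off. It thought the new double bond should profit from conjugation with that group. It argued that the bond from the fully substituted C9 to S4 would already be weak and stretched. The forecaster concluded that both effects should lower the barrier. The forecaster expected the acidic hydrogen to be the more advanced coordinate at the transition state. The carbon-sulfur bond should be stretched but not yet far gone. The forecaster concluded that the transfer of H8 should stand about midway with the carbon-sulfur cleavage somewhat behind it, and it judged the transition state central.

Now to the calculation, one bond at a time. For the bond from carbon to the migrating hydrogen, the optimised reactant has H8-C8 measuring 1.11 Å at the reactant end of the path, and the saddle point has H8-C8 measuring 1.39 Å at the transition state. The forecast of 1.35 Å for H8-C8 was 0.04 Å too short, which counts as a hit. The bond from the ring carbon to sulfur is the other length in question, with C9-S4 measuring 1.91 Å at the reactant end of the path and then C9-S4 measuring 2.29 Å at the transition state. The forecast of 2.25 Å for C9-S4 was 0.04 Å too short, which counts as a hit. The bond that H8 is forming to oxygen has H8-O3 measuring 1.24 Å, and the path ends with H8-O3 measuring 0.97 Å at the product end of the path. The saddle point also has an angle H8-C8-C9-S4 of -15° at the transition state.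

How far has each bond come at the saddle point? By bond order is meant the Wiberg bond order in the IAO basis, by charge the IAO charge, at B3LYP-D3(BJ)/def2-SVP. The structure carries an H8-C8 bond order of 0.43 at the transition state, an H8-O3 bond order of 0.45 and a C9-S4 bond order of 0.49. The bond order of C9-S4 at the transition state, 0.49, is larger than that of H8-C8, 0.43. The link between the two carbons stands at a C8-C9 bond order of 1.21 at the transition state. Counting progress for the hydrogen, H8-C8 has covered 53% of the way to its product bond order, and H8-O3 has covered 52% of the way to its product bond order. For the bond to sulfur, C9-S4 has covered 38% of the way to its product bond order. H8-C8 is further along than C9-S4 at the transition state, and at the transition state, H8-C8 and H8-O3 are about equally far along. Along the path H8-C8 and H8-O3 change together, and the path runs in one stage. Over the whole set, the three forming and breaking bonds have made 48% of their change in bond order on average at the transition state, and the step has a synchronicity of 0.90 at the transition state. The blind forecast that the transition state would be central holds: this is a central transition state.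

The charges on the atoms around sulfur come next. On sulfur the calculation pairs a charge of 1.00 e on S4 at the reactant end of the path with a charge of 0.69 e on S4 at the transition state. The oxygen has a charge of -0.87 e on O3 at the reactant end of the path and then a charge of -0.69 e on O3 at the transition state. The ring carbon has a charge of -0.06 e on C9 at the reactant end of the path and then a charge of 0.06 e on C9 at the transition state.

The remaining question is how high the barrier stands. The setting, unless another is named: electronic energy, ωB97M-V/def2-TZVP//B3LYP-D3(BJ)/def2-SVP, the gas phase, with a barrier measured from the minimum at the reactant end of the path. The overall step has a 7.4 kcal/mol reaction energy at ωB97M-V/def2-TZVP//B3LYP-D3(BJ)/def2-SVP in the gas phase, in electronic energy, between the minima at the two ends of the path. On the polar continuum, the barrier, counted from the reactant at its lowest located minimum, moves by 0.2 kcal/mol on the way from the gas phase into the SMD (solvation model based on density) continuum model of acetonitrile, at B3LYP-D3(BJ)/def2-SVP, in electronic energy: the two values count as about the same. On the second continuum, the barrier, counted from the reactant at its lowest located minimum, moves by 0.2 kcal/mol on the way from the gas phase into the SMD (solvation model based on density) continuum model of toluene, at B3LYP-D3(BJ)/def2-SVP, in electronic energy: the two values count as about the same. The barrier in electronic energy above the minimum at the reactant end of the path in the gas phase, always with the saddle point and the minima on both sides as optimised at B3LYP-D3(BJ)/def2-SVP, comes to 17.2 kcal/mol at B3LYP-D3(BJ)/def2-SVP, 19.8 kcal/mol at B3LYP/6-31G(d), 25.4 kcal/mol at M06-2X/def2-TZVP, 22.9 kcal/mol at ωB97X-D/6-311+G(d,p) and 27.1 kcal/mol at ωB97M-V/def2-TZVP. The blind forecast of 24.0 kcal/mol for the barrier in electronic energy above the minimum at the reactant end of the path at ωB97M-V/def2-TZVP//B3LYP-D3(BJ)/def2-SVP in the gas phase was 3.1 kcal/mol too low.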